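The isopropyl member: `C[CH2:3][OH:4].CC(C)[N:8]=[CH2:6]>>C[CH:3]=[O:4].CC(C)[NH:8][CH3:6]`

The (methoxycarbonyl)methyl member: `C[CH2:3][OH:4].COC(=O)C[N:8]=[CH2:6]>>C[CH:3]=[O:4].COC(=O)C[NH:8][CH3:6]`

One class holds both reactions shown: taken from left to right as drawn, either one is an uncatalysed transfer of two hydrogens from an alcohol to an imine.

Same in both members: the alcohol on the left-hand side and the aldehyde on the right-hand side. Each left-hand side holds that alcohol, with H3 on C3 and H4 on O4, beside an imine whose methylene end C6 is double-bonded to N8. Each right-hand side holds the aldehyde beside a secondary amine: N8 now carries the former H4, and C6, with H3 added, is a methyl group. The new bonds are H3-C6 and H4-N8; H3-C3 and O4-H4 are gone. C3-O4 rises to a double bond, and C6-N8 drops to a single bond. All of this is identical for the two members.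

The one changed group is the substituent on N8: isopropyl in the isopropyl member, (methoxycarbonyl)methyl in the (methoxycarbonyl)methyl member. On both sides of each reaction it sits directly on N8, one of the atoms whose bonds change. In the isopropyl member, N8 is joined to a carbon bearing two methyl groups. In the (methoxycarbonyl)methyl member, N8 is joined to a methylene carbon, and that carbon carries the ester group, which puts the ester one carbon away from N8.

Two reaction energies within 1.0 kcal/mol of each other are too close to call; otherwise the more negative one is named as the lower; the four numbers rest on the structures optimised in the gas phase; what is compared throughout is the electronic reaction energy at B3LYP-D3(BJ)/def2-SVP; for both members the reaction energy is taken between the separate, relaxed molecules of the two sides, right-hand side less left-hand side.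

In the gas phase, -9.2 kcal/mol is computed as the reaction energy of the isopropyl member, -13.8 kcal/mol as that of the (methoxycarbonyl)methyl member: a difference of 4.6 kcal/mol, and the (methoxycarbonyl)methyl member lies lower.

The isopropyl member has a reaction energy of -8.8 kcal/mol in a conductor-like polarizable continuum model of acetonitrile, the (methoxycarbonyl)methyl member one of -12.8 kcal/mol: the (methoxycarbonyl)methyl member is lower in reaction energy by 4.0 kcal/mol.

Subtracting the isopropyl member's reaction energy from the (methoxycarbonyl)methyl member's gives the energy of a formal exchange: the (methoxycarbonyl)methyl member's reaction forwards, the isopropyl member's backwards.

From the gas phase to the conductor-like model of acetonitrile, +0.4 kcal/mol is the shift of the isopropyl member's reaction energy and +1.0 kcal/mol that of the (methoxycarbonyl)methyl member's; that takes the difference from -4.6 kcal/mol to -4.0 kcal/mol: a change of 0.6 kcal/mol.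

For this class the count runs over 133 pairs, which draw on 123 reactions: this change of medium shifts a reaction energy by 0.6 kcal/mol and the difference within a pair by 0.5 kcal/mol, median sizes; in eight pairs out of ten the difference changes by at most 1.0 kcal/mol; ranking is possible in the gas phase for 91 pairs: in the conductor-like model of acetonitrile the ranking comes out the same in 89, opposite in none, too close to call in 2; this pair was itself counted.

Given a further pair from this class, carry the difference in the gas phase over unchanged; eight times out of ten the difference in the conductor-like model of acetonitrile lies within 1.0 kcal/mol of that; of the 91 ranked pairs the ranking survives in 89; single reaction energies are shifted more, but less than twice as much: 0.6 kcal/mol against 0.5 kcal/mol in the median; whether the continuum model is right in itself, these counts do not say.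

This pair's own difference changes by 0.6 kcal/mol between the two settings, within the rule's 1.0 kcal/mol; the (methoxycarbonyl)methyl member stays the lower member, in the gas phase and in the conductor-like model of acetonitrile.

How often such an estimate holds was counted on some computed cases of the class; for further cases it may hold less often.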